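`C/[N:2]=[N+:3](\C)[N-:5]c1cc(F)cc(F)c1.[CH:7]#[CH:6]`

In the chain of three nitrogens, N2 carries a methyl group, the central N3 carries a second methyl group and the formal positive charge, and N5 carries the formal negative charge and a phenyl ring with a fluorine on each of the two positions meta to that nitrogen. The partner has one hydrogen on C6, one on C7, and no other group. The step as drawn is `C/[N:2]=[N+:3](\C)[N-:5]c1cc(F)cc(F)c1.[CH:7]#[CH:6]>>C[N:2]1[N:3](C)[N:5](c2cc(F)cc(F)c2)[CH:6]=[CH:7]1`. The step drawn here, read from left to right, is a 1,3-dipolar cycloaddition of an azimine to an alkyne.

Which bonds change? N2-C7 and N5-C6 are the two new bonds, one at each end of the nitrogen chain, and they close a five-membered ring of three nitrogens and two carbons. N2-N3 drops to a single bond, and C7-C6, triple on the left, is drawn double on the right. Both methyl groups and the fluorinated ring stay on their nitrogens.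

Where do the structures come from? The saddle point and the minima on both sides were optimised at B3LYP-D3(BJ)/def2-SVP, and at the saddle point the reacting atoms form a ring of five atoms. Every other level here is a single point on those structures.

What does going to each of these levels do to the barrier? What follows is electronic energy at B3LYP-D3(BJ)/def2-SVP in the gas phase wherever nothing else is named, with each barrier counted from the separated molecules. Four other levels stand on these structures, and the sequence opens with a change of both functional and basis set. Set against B3LYP-D3(BJ)/def2-SVP, M06-2X/6-31G(d)//B3LYP-D3(BJ)/def2-SVP moves the barrier, counted from the separated molecules, by 0.4 kcal/mol, which counts as about the same, both in electronic energy in the gas phase. Another functional and another basis set come next. Set against B3LYP-D3(BJ)/def2-SVP, PBE0-D3(BJ)/def2-TZVP//B3LYP-D3(BJ)/def2-SVP raises the barrier, counted from the separated molecules, by 1.3 kcal/mol, both in electronic energy in the gas phase. The next level keeps that basis set and changes the functional. Set against B3LYP-D3(BJ)/def2-SVP, ωB97M-V/def2-TZVP//B3LYP-D3(BJ)/def2-SVP raises the barrier, counted from the separated molecules, by 3.3 kcal/mol, both in electronic energy in the gas phase. The last of the four returns to the basis set of the geometry's own level, with another functional. Set against B3LYP-D3(BJ)/def2-SVP, ωB97X-D/def2-SVP//B3LYP-D3(BJ)/def2-SVP raises the barrier, counted from the separated molecules, by 2.4 kcal/mol, both in electronic energy in the gas phase.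

How high, then, is the barrier at each level? Keeping the structures of the saddle point and of the minima on both sides as B3LYP-D3(BJ)/def2-SVP gave them, the barrier in electronic energy above the separated molecules in the gas phase is 12.5 kcal/mol at B3LYP-D3(BJ)/def2-SVP, 12.9 kcal/mol at M06-2X/6-31G(d), 13.8 kcal/mol at PBE0-D3(BJ)/def2-TZVP, 15.7 kcal/mol at ωB97M-V/def2-TZVP and 14.8 kcal/mol at ωB97X-D/def2-SVP.

What energy lies between the two sides of the step? The drawn step has a reaction energy in electronic energy between the separate, relaxed molecules of the two sides at B3LYP-D3(BJ)/def2-SVP in the gas phase that comes to -57.7 kcal/mol. The same two sides carry a reaction energy in electronic energy between the separate, relaxed molecules of the two sides at M06-2X/6-31G(d)//B3LYP-D3(BJ)/def2-SVP in the gas phase that comes to -61.9 kcal/mol. Next comes a reaction energy in electronic energy between the separate, relaxed molecules of the two sides at PBE0-D3(BJ)/def2-TZVP//B3LYP-D3(BJ)/def2-SVP in the gas phase that comes to -59.7 kcal/mol. After that stands a reaction energy in electronic energy between the separate, relaxed molecules of the two sides at ωB97M-V/def2-TZVP//B3LYP-D3(BJ)/def2-SVP in the gas phase that comes to -58.1 kcal/mol. The sequence closes with a reaction energy in electronic energy between the separate, relaxed molecules of the two sides at ωB97X-D/def2-SVP//B3LYP-D3(BJ)/def2-SVP in the gas phase that comes to -64.8 kcal/mol.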